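How high is the barrier for `COC[CH2:8][OH:7].COC[C:1](C)=[O:3]>>COC[CH:8]=[O:7].COC[C@@H:1](C)[OH:3]`, and what does its transition state look like?

The forecaster pictured a closed cycle through C8, O7, H7, O3, C1 and H8 with no metal or acid to organize it. It reasoned that the whole burden of polarizing the carbonyl group and loosening the carbon-hydrogen bond would fall on the transition state itself. The forecaster argued that an unassisted shift between carbon centres would be costly. A carbon-hydrogen bond would have to break at a carbon with only weak stabilization for the charge developing there, and the accepting carbonyl carbon would be no special electrophile. The forecaster judged that the methoxymethyl groups on the two molecules would help one side and hurt the other, and that their effects would largely cancel. The forecaster concluded that nothing in the structures would ease the climb.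

The forecaster reasoned that swapping a primary alcohol and a ketone for an aldehyde and a secondary alcohol would cost some energy. It concluded that the transition state should be central. The forecaster expected H8-C1 to be stretched beyond its final length at that point. It expected O7-H7 to be lengthened and H7 to be shared roughly between the two oxygens.

Now we turn to the calculation, and we begin again with the drawing. As drawn, from left to right, this step is an uncatalysed transfer of two hydrogens from an alcohol to a carbonyl group. Partner A is `COC[CH2:8][OH:7]`, which bears H8, H7, O7 and C8, and partner B is `COC[C:1](C)=[O:3]`, which bears C1 and O3. On partner A, C8 carries O7 and H8, and O7 carries H7. On partner B, O3 is double-bonded to C1, which also carries a methyl group and the methoxymethyl group. Two bonds form, H8-C1 and H7-O3, and two break, H8-C8 and O7-H7.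

One convention before any energy comes in: unless the sentence names something else, read every energy as electronic energy at ωB97M-V/def2-TZVP on geometries from B3LYP-D3(BJ)/def2-SVP in the gas phase and every barrier as measured from the separated molecules. Two gaps can be drawn between the frontier orbitals of the molecules. The gap from the HOMO of partner A to the LUMO of partner B at B3LYP-D3(BJ)/def2-SVP, 6.3 eV, is smaller than the gap from the HOMO of partner B to the LUMO of partner A at B3LYP-D3(BJ)/def2-SVP, 8.1 eV.

What does it cost to reach the transition state? Distorting each partner into its transition-state shape is one part of the bill. The electronic distortion energy of partner A at B3LYP-D3(BJ)/def2-SVP in the gas phase, 54.4 kcal/mol, is larger than that of partner B, 16.4 kcal/mol. With the interaction between them included, the 54.4 kcal/mol of electronic energy to distort partner A, the 16.4 kcal/mol of electronic energy to distort partner B and the electronic interaction energy of -48.6 kcal/mol between them add up to the barrier of 22.2 kcal/mol in electronic energy above the separated molecules at B3LYP-D3(BJ)/def2-SVP in the gas phase. The reference climb for the step is a barrier of 31.7 kcal/mol above the separated molecules, in electronic energy at ωB97M-V/def2-TZVP//B3LYP-D3(BJ)/def2-SVP in the gas phase. The blind forecast of 45.0 kcal/mol for the barrier in electronic energy above the separated molecules at ωB97M-V/def2-TZVP//B3LYP-D3(BJ)/def2-SVP in the gas phase came out 13.3 kcal/mol too high.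

Now for the bonds, and a word on terms: by bond order is meant the Wiberg bond order in the IAO basis, by charge the IAO charge, at B3LYP-D3(BJ)/def2-SVP. Take the new bond to C1. The path ends with H8-C1 measuring 1.11 Å at the product end of the path, and the optimised structure has H8-C1 measuring 1.34 Å at the transition state. The forecast of 1.40 Å for H8-C1 came out 0.06 Å too long, which counts as a hit.

Next comes the bond that H7 leaves. The path opens with O7-H7 measuring 0.97 Å at the reactant end of the path, and the saddle point has O7-H7 measuring 1.23 Å at the transition state. The forecast of 1.20 Å for O7-H7 came out 0.03 Å too short, which counts as a hit.

For the carbon that gives up H8, the path opens with H8-C8 measuring 1.11 Å at the reactant end of the path, and the saddle point has H8-C8 measuring 1.31 Å at the transition state. For the oxygen that receives H7, the saddle point has H7-O3 measuring 1.17 Å, and the path closes with H7-O3 measuring 0.97 Å at the product end of the path.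

Turn from distances to bond orders at the saddle point. The bond order of H8-C1 at the transition state, 0.43, and that of H7-O3, 0.47, are about the same. The bond order of H8-C8 at the transition state, 0.48, is larger than that of O7-H7, 0.41. The two carbon-oxygen bonds join them here, C8-O7 with a bond order of 1.31 at the transition state and C1-O3 with a bond order of 1.28.

Charge moves as well. Partner A has given up 0.18 e of charge at the transition state, and partner B has taken up 0.18 e of charge at the transition state. On the carbon that receives H8, the path opens with C1 with a charge of 0.40 e at the reactant end of the path, and the saddle point has C1 with a charge of 0.28 e at the transition state. On the carbon that gives it up, the path opens with C8 with a charge of -0.04 e at the reactant end of the path, and the saddle point has C8 with a charge of 0.12 e at the transition state.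

The step as a whole has a 4.7 kcal/mol reaction energy between the separate, relaxed molecules of the two sides, in electronic energy at ωB97M-V/def2-TZVP//B3LYP-D3(BJ)/def2-SVP in the gas phase. How does the path run from one side to the other? The path runs in one stage. Along the path O7-H7 and H8-C8 change together, and along the path H7-O3 and H8-C1 change together.

How far has each bond come at the transition state? For the two bonds that break, H8-C8 has made 49% of its change in bond order at the transition state, and O7-H7 has made 52% of its change in bond order. For the two that form, H8-C1 has made 47% of its change in bond order, and H7-O3 has made 53% of its change in bond order. On average the four forming and breaking bonds stand at 50% of their change in bond order, with a synchronicity of 0.97 at the transition state. The blind forecast that the transition state would be central holds: the transition state is central.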